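What can be read off the drawings before any number is trusted? The diene `[CH2:3]=[CH:4][C:7](=[CH2:2])S(C)(=O)=O` carries a methylsulfonyl group on C7, the diene `[CH2:3]=[CH:4][C:7](=[CH2:2])C1CC1` carries a cyclopropyl group on the same atom, and acrolein, `[CH2:8]=[CH:1]C=O`, carries its aldehyde group on C1. Two bonds must form, C3-C8 and C2-C1, and the drawn product has a ring of six atoms. C7 is an end of neither new bond. It stands next to C2, while C3 lies at the other end of the diene chain, beyond C4. C3-C4, C2-C7 and C1-C8 drop from double to single bonds, and C4-C7 rises to a double bond, so the varied group ends up on a double bond of the ring.

What should this one change do to the barrier? The forecaster reasoned that the bent ring bonds of the cyclopropyl group would act as a donor and bring the occupied frontier orbital of the diene up toward the empty orbital of acrolein. It expected the methylsulfonyl group to pull density out of the diene and to widen that gap. It reasoned that the orientation of the addition would give back part of the donor advantage. The forecaster concluded that the cyclopropyl member should have the lower barrier, and that the gap should stay moderate.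

Energies are given in electronic energy at ωB97M-V/def2-TZVP//B3LYP-D3(BJ)/def2-SVP in the gas phase, unless something else is named, and a barrier is counted from the separated molecules. Each member's transition state is the exo one; the endo paths are not compared here. The blind forecast that the cyclopropyl member would have the lower barrier does not hold: the barrier in electronic energy above the separated molecules at ωB97M-V/def2-TZVP//B3LYP-D3(BJ)/def2-SVP in the gas phase for the methylsulfonyl member, 14.3 kcal/mol, is lower than that for the cyclopropyl member, 17.7 kcal/mol. On the size of the gap, the blind forecast of 3.0 kcal/mol for the gap by which the cyclopropyl member would lie below the other, both barriers taken in electronic energy above the separated molecules at ωB97M-V/def2-TZVP//B3LYP-D3(BJ)/def2-SVP in the gas phase, came out 6.4 kcal/mol too large. In the calculation, the barrier in electronic energy above the separated molecules at ωB97M-V/def2-TZVP//B3LYP-D3(BJ)/def2-SVP in the gas phase of the cyclopropyl member lies 3.4 kcal/mol above that of the methylsulfonyl member. And at the level of the geometries themselves? The barrier in electronic energy above the separated molecules at B3LYP-D3(BJ)/def2-SVP in the gas phase for the cyclopropyl member, 10.2 kcal/mol, is higher than that for the methylsulfonyl member, 7.7 kcal/mol.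

What has to be known next is how each transition state is built. The varied group stands next to C2. The bond to ask about next is C2-C1. How long is it in each member? C2-C1 at the transition state of the methylsulfonyl member, 2.44 Å, is shorter than that bond at the transition state of the cyclopropyl member, 2.52 Å. Length is one measure and bond order another: the bond orders are of Wiberg's kind, in the IAO basis, at B3LYP-D3(BJ)/def2-SVP. The share of its change in bond order that C2-C1 has made at the transition state of the methylsulfonyl member, 26%, and that at the transition state of the cyclopropyl member, 25%, are about the same.

What of C3-C8, at the other end of the diene? C3-C8 at the transition state of the methylsulfonyl member, 2.16 Å, is longer than that bond at the transition state of the cyclopropyl member, 2.07 Å. In bond order, the share of its change in bond order that C3-C8 has made at the transition state of the methylsulfonyl member, 38%, is smaller than that at the transition state of the cyclopropyl member, 45%.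

How do the two new bonds compare inside one molecule? Within the methylsulfonyl member, C2-C1 at the transition state of the methylsulfonyl member, 2.44 Å, is longer than C3-C8, 2.16 Å. Within the cyclopropyl member, C2-C1 at the transition state of the cyclopropyl member, 2.52 Å, is longer than C3-C8, 2.07 Å, and at the transition state of the cyclopropyl member, C2-C1 is less advanced than C3-C8.

Where on the path do the two saddle points stand? The transition state is early in both members. And where does each step end? The reaction energy in electronic energy between the separate, relaxed molecules of the two sides at ωB97M-V/def2-TZVP//B3LYP-D3(BJ)/def2-SVP in the gas phase for the cyclopropyl member, -45.9 kcal/mol, is higher than that for the methylsulfonyl member, -50.5 kcal/mol.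

Does the C3-C8 distance at the transition state go along with the barrier here?

In this pair the lower barrier in electronic energy above the separated molecules at ωB97M-V/def2-TZVP//B3LYP-D3(BJ)/def2-SVP in the gas phase goes with the longer C3-C8 distance at the transition state.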